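`CO[B:8](OC)[CH2:7][C:6](C(C)(C)C)=[O:5]`

A: On the left, B8 carries two methoxy groups and the methylene carbon C7, and C7 is joined to C6, which bears a tert-butyl group and the carbonyl oxygen O5.

B: And the full step as drawn?

A: `CO[B:8](OC)[CH2:7][C:6](C(C)(C)C)=[O:5]>>CO[B:8](OC)[O:5][C:6](C(C)(C)C)=[CH2:7]`

B: Which bonds change?

A: B8-O5 forms and B8-C7 breaks. C6-O5 drops to a single bond, and C7-C6 rises to a double bond. B8 keeps both methoxy groups, and the tert-butyl group stays on C6. The step drawn here, read from left to right, is a 1,3-shift of boron from carbon to oxygen in an alpha-boryl ketone.

B: What would one expect from the structures alone, with no numbers in hand?

A: The forecaster reasoned that the two methoxy groups would feed lone-pair density into the empty orbital on boron. It expected that to blunt the Lewis acidity of B8 and to raise the cost of the first contact with O5. It guessed that a real barrier would remain.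

B: And the position of the transition state?

A: A boron-oxygen bond should be much stronger than a boron-carbon bond, and the step should strongly favour the product. The forecaster concluded that the transition state would be early and would resemble the reactant.

B: What about the sequence and the shape of the path?

A: The forecaster expected the B8-O5 contact to develop first, and it expected B8-C7 to break later. It also expected one concerted stage through one transition state, with no intermediate or plateau.

B: Then to the calculation. On what terms?

A: The level is B3LYP-D3(BJ)/def2-SVP in the gas phase and the energies are given in electronic energy, unless something else is named; a barrier is counted from the minimum at the reactant end of the path. Charges are IAO charges and bond orders are Wiberg bond orders in the IAO basis.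

B: Where do B8-O5 and B8-C7 stand on the climb?

A: At 26% of the stretch of the path in which the bonds change the electronic energy at B3LYP-D3(BJ)/def2-SVP in the gas phase is 23.9 kcal/mol above the minimum at the reactant end of the path, with B8-O5 at 1.78 Å (bond order 0.41), B8-C7 at 1.70 Å (0.77).

B: Where does the transition state lie?

A: The transition state comes at 38% of the stretch of the path in which the bonds change.

B: How high is that saddle point?

A: The calculation finds a barrier of 25.6 kcal/mol in electronic energy above the minimum at the reactant end of the path at ωB97M-V/def2-TZVP//B3LYP-D3(BJ)/def2-SVP in the gas phase. Beside it stands a barrier of 28.3 kcal/mol in electronic energy above the minimum at the reactant end of the path at B3LYP-D3(BJ)/def2-SVP in the gas phase. The blind forecast of 16.0 kcal/mol for the barrier in electronic energy above the minimum at the reactant end of the path at B3LYP-D3(BJ)/def2-SVP in the gas phase lies 12.3 kcal/mol under the calculated value.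

B: And how far have the two boron bonds moved there?

A: The blind forecast that the transition state would be early does not hold: the two forming and breaking bonds have made 52% of their change in bond order at the transition state, on average: by that measure (under 40% early, over 60% late) it is central; where it lies on the way, in per cent of the stretch, is another measure.

B: Do the two boron bonds change in sequence?

A: B8-O5 is half changed at 33% of the stretch of the path in which the bonds change, and B8-C7 is half changed at 41% of that stretch. The blind forecast that B8-O5 would change before B8-C7 along the path has the numbers leaning in its favour: they put B8-O5 ahead, though not by enough on every measure for a firm call.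

B: How many stages does the path have?

A: The forecast that the path would run in one stage holds: the path has a single stage.

B: Then where are B8-O5 and B8-C7?

A: At 99% of the stretch of the path in which the bonds change the electronic energy at B3LYP-D3(BJ)/def2-SVP in the gas phase is 1.4 kcal/mol above the minimum at the reactant end of the path, with B8-O5 at 1.39 Å (bond order 0.97), B8-C7 at 2.73 Å (0.02). At 99% of that stretch the path is not yet at its end: the energy there lies 11.7 kcal/mol above the minimum at the product end of the path. The step has a -10.3 kcal/mol reaction energy in electronic energy between the minima at the two ends of the path at B3LYP-D3(BJ)/def2-SVP in the gas phase.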